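`C[c:5]1[n:8][cH:6][cH:3][o:2]1`

One bond has to be broken and none made: C5-O2 breaks, and with it the ring opens. The reactant `C[c:5]1[n:8][cH:6][cH:3][o:2]1` is a five-membered ring in which C5 bears a methyl group and is joined to both O2 and N8; N8 is joined to C6, C6 to C3, and C3 to O2. In the product `C[C:5]#[N+:8][CH:6]=[CH:3][O-:2]` the atoms C5, N8, C6, C3 and O2 make an open chain. As drawn, C5-N8 is now a triple bond, N8 bears a formal positive charge and O2, left at the end of the chain on C3, a formal negative one. The whole step is `C[c:5]1[n:8][cH:6][cH:3][o:2]1>>C[C:5]#[N+:8][CH:6]=[CH:3][O-:2]`.

The saddle point and the minima on both sides of it were optimised at B3LYP-D3(BJ)/def2-SVP in the gas phase; every other level named below is a single point on those geometries. A convention is needed for what comes next: unless something else is named, an energy here is an electronic energy at B3LYP-D3(BJ)/def2-SVP in the gas phase, and a barrier is counted from the minimum at the reactant end of the path. Three questions are open. What does the dispersion term do to the barrier of this ring opening? What does going from the level of the geometries to each of the two other levels do to it? And how high is the barrier at each of the four levels?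

The dispersion term is taken by itself: at B3LYP-D3(BJ)/def2-SVP, in electronic energy, the D3(BJ) dispersion term moves the barrier, counted from the minimum at the reactant end of the path, by 0.1 kcal/mol, which counts as about the same. Next come the two levels with the other basis set. For one of them, set against B3LYP-D3(BJ)/def2-SVP, M06-2X/def2-TZVP//B3LYP-D3(BJ)/def2-SVP raises the barrier, counted from the minimum at the reactant end of the path, by 6.9 kcal/mol, both in electronic energy in the gas phase. For the other, set against B3LYP-D3(BJ)/def2-SVP, ωB97M-V/def2-TZVP//B3LYP-D3(BJ)/def2-SVP raises the barrier, counted from the minimum at the reactant end of the path, by 7.3 kcal/mol, both in electronic energy in the gas phase.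

The reaction energies of the ring opening are taken in the same order of levels. The calculation finds a reaction energy in electronic energy between the minima at the two ends of the path at B3LYP-D3(BJ)/def2-SVP in the gas phase that comes to 41.3 kcal/mol. With the dispersion term left out there is a reaction energy in electronic energy between the minima at the two ends of the path at B3LYP/def2-SVP//B3LYP-D3(BJ)/def2-SVP in the gas phase that comes to 40.8 kcal/mol. The third level has a reaction energy in electronic energy between the minima at the two ends of the path at M06-2X/def2-TZVP//B3LYP-D3(BJ)/def2-SVP in the gas phase that comes to 48.4 kcal/mol. The fourth level has a reaction energy in electronic energy between the minima at the two ends of the path at ωB97M-V/def2-TZVP//B3LYP-D3(BJ)/def2-SVP in the gas phase that comes to 50.0 kcal/mol.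

There remain the barriers themselves for the breaking of the ring bond at the methyl-bearing carbon, again in this order of levels: the barrier in electronic energy above the minimum at the reactant end of the path in the gas phase, always with the saddle point and the minima on both sides as optimised at B3LYP-D3(BJ)/def2-SVP, comes to 43.2 kcal/mol at B3LYP-D3(BJ)/def2-SVP, 43.3 kcal/mol at B3LYP/def2-SVP, 50.1 kcal/mol at M06-2X/def2-TZVP and 50.5 kcal/mol at ωB97M-V/def2-TZVP.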